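`CC[C:9](=[O:8])[SiH3:4]`

One group separates the two structures: the group on C9 is ethyl in `CC[C:9](=[O:8])[SiH3:4]` and oxazol-2-yl in `[O:8]=[C:9]([SiH3:4])c1ncco1`. The rest of each molecule, the carbonyl oxygen O8 and the silyl group with Si4, is the same in both.

The reaction moves that silyl group from carbon to oxygen, drawn for the ethyl member as `CC[C:9](=[O:8])[SiH3:4]>>CC[C:9][O:8][SiH3:4]`. Si4-O8 forms, Si4-C9 breaks, and C9-O8 drops to a single bond. The varied group stands directly on C9, an atom that loses a bond. What does the exchange of groups do to the barrier, and what does it do to the two silicon bonds at the transition state?

How high is the barrier in each member? Unless something else is named, an energy here is an electronic energy at ωB97M-V/def2-TZVP on geometries from B3LYP-D3(BJ)/def2-SVP in the gas phase, and a barrier is counted from the reactant at its lowest located minimum. Between the two groups, from the oxazol-2-yl member to the ethyl member the barrier in electronic energy above the reactant at its lowest located minimum at ωB97M-V/def2-TZVP//B3LYP-D3(BJ)/def2-SVP in the gas phase goes down by 3.8 kcal/mol, from 33.5 kcal/mol to 29.7 kcal/mol. For the method behind the geometries, the barrier in electronic energy above the reactant at its lowest located minimum at B3LYP-D3(BJ)/def2-SVP in the gas phase for the ethyl member, 37.0 kcal/mol, is lower than that for the oxazol-2-yl member, 39.4 kcal/mol.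

What does each transition state look like? The bond orders are of Wiberg's kind, in the IAO basis and the charges are IAO charges, at B3LYP-D3(BJ)/def2-SVP. The group stands on C9. The bond to ask about next is Si4-C9, the one that C9 gives up. How far has it come? The share of its change in bond order that Si4-C9 has made at the transition state of the oxazol-2-yl member, 43%, is smaller than that at the transition state of the ethyl member, 56%.

The other end of the shift is O8. How far has Si4-O8 come? The share of its change in bond order that Si4-O8 has made at the transition state of the oxazol-2-yl member, 55%, is smaller than that at the transition state of the ethyl member, 68%. Placed on the path as a whole, the transition state of the oxazol-2-yl member is central, and the transition state of the ethyl member is late.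

What charge sits on C9, where the group stands? The charge on C9 at the transition state of the ethyl member, 0.05 e, is more positive than that at the transition state of the oxazol-2-yl member, 0.01 e. And on the two atoms of the new bond? The charge on O8 at the transition state of the oxazol-2-yl member, -0.44 e, is more positive than that at the transition state of the ethyl member, -0.47 e, and the charge on Si4 at the transition state of the oxazol-2-yl member, 0.81 e, and that at the transition state of the ethyl member, 0.81 e, are about the same.

Where does the step end? Each product has the silyl group on O8, and C9 is left with two bonds. The reaction energy in electronic energy between the separate, relaxed molecules of the two sides at ωB97M-V/def2-TZVP//B3LYP-D3(BJ)/def2-SVP in the gas phase for the oxazol-2-yl member, 28.7 kcal/mol, and that for the ethyl member, 28.2 kcal/mol, are about the same.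

Does the progress of Si4-O8 at the transition state go along with the barrier in this pair?

In this pair the lower barrier in electronic energy above the reactant at its lowest located minimum at ωB97M-V/def2-TZVP//B3LYP-D3(BJ)/def2-SVP in the gas phase goes with the larger share of its change in bond order that Si4-O8 has made at the transition state.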